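What barrier and what transition state belong to the step `C[C:7]([CH:3]=[CH2:6])=[CH2:5].c1cc(C[CH:2]=[O:9])co1>>C[C:7]1=[CH:3][CH2:6][C@H:2](Cc2ccoc2)[O:9][CH2:5]1`?

The forecaster could see the structures, the bonds that change, the level and the medium; it could see no number of the calculation. The step drawn here, read from left to right, is a hetero-Diels-Alder reaction of a diene with a heterodienophile. Partner A is `[CH2:6]=[CH:3][C:7](=[CH2:5])C`, which bears C3, C5, C6 and C7, and partner B is `[O:9]=[CH:2]Cc1ccoc1`, which bears C2 and O9. In partner A, C7 carries the methyl group and is joined to C3 and to the methylene end C5, while C3 is joined to the methylene end C6. In partner B, C2 and O9 make up the aldehyde group, and C2 is joined through a methylene group to the furan ring. Two bonds form: C6-C2 joins a methylene end of the diene to the aldehyde carbon, and C5-O9 joins the other methylene end to the aldehyde oxygen. C3-C7 rises to a double bond, C6-C3 and C7-C5 each drop to a single bond, and C2-O9 drops to a single bond. The product `C[C:7]1=[CH:3][CH2:6][C@H:2](Cc2ccoc2)[O:9][CH2:5]1` holds a six-membered ring with O9 in it, the methyl group on C7 and the furan-bearing methylene group on C2.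

The forecaster reasoned that a plain aldehyde should be a poor partner here, and that the furan-bearing side chain should offer it no activation. Both points should push the barrier up. The forecaster expected C6-C2 to be short at the transition state and C5-O9 to be noticeably longer, because the carbonyl carbon should receive the attack of the diene and the oxygen should be the less reactive end. The forecaster judged the step to be moderately exothermic, and it concluded that the transition state should be central.

Now to the calculation. The path runs in one stage, through an exo transition state whose reacting atoms form a ring of six atoms. This saddle point has a single imaginary frequency of 543i cm-1. Its carbon-carbon contact comes out as a C6-C2 distance of 2.05 Å at the transition state. The forecast of 2.05 Å for C6-C2 was exactly right, which counts as a hit. The contact to oxygen comes out as a C5-O9 distance of 2.06 Å. The forecast of 2.35 Å for C5-O9 was 0.29 Å too long. For comparison, the finished ring has a C6-C2 distance of 1.53 Å at the product end of the path and a C5-O9 distance of 1.41 Å. The imaginary mode divides its motion as follows in the molecule: of the stretching of the two forming bonds in the imaginary mode, C6-C2 makes up 63%.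

How far have the bonds come? By bond order is meant the Wiberg bond order in the IAO basis, by charge the IAO charge, at B3LYP-D3(BJ)/def2-SVP. The two new bonds show a C6-C2 bond order of 0.47 at the transition state and a C5-O9 bond order of 0.34. Within the diene frame the saddle point has a C3-C7 bond order of 1.39 and a C6-C3 bond order of 1.43. Beside these stand a C7-C5 bond order of 1.46 and a C2-O9 bond order of 1.44. C6-C2 stands at 47% of its change in bond order, and C5-O9 stands at 35% of its change in bond order. On average the two forming bonds stand at 41% of their change in bond order. The blind forecast that the transition state would be central holds: the saddle point is central.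

The charges of the reacting atoms come next, each traced from the reactant end to the saddle point. The methylene end bound for oxygen opens with C5 with a charge of -0.30 e at the reactant end of the path and arrives at C5 with a charge of -0.13 e at the transition state. The carbonyl carbon opens with C2 with a charge of 0.28 e at the reactant end of the path and arrives at C2 with a charge of 0.16 e at the transition state. The carbonyl oxygen opens with O9 with a charge of -0.38 e at the reactant end of the path and arrives at O9 with a charge of -0.46 e at the transition state. Between the molecules, partner A has given up 0.21 e of charge at the transition state, and partner B has taken up 0.21 e of charge at the transition state.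

The energies remain, and unless something else is named, barriers are counted from the separated molecules and given in electronic energy, in the gas phase, at ωB97M-V/def2-TZVP//B3LYP-D3(BJ)/def2-SVP. Over the whole step the calculation gives a reaction energy of -28.2 kcal/mol at ωB97M-V/def2-TZVP//B3LYP-D3(BJ)/def2-SVP in the gas phase, in electronic energy, between the separate, relaxed molecules of the two sides. Bending the partners into their saddle-point shapes has its price: the electronic distortion energy of partner B at B3LYP-D3(BJ)/def2-SVP in the gas phase, 15.4 kcal/mol, is smaller than that of partner A, 27.4 kcal/mol. Opposite this price stands an electronic interaction energy of -21.7 kcal/mol between the two distorted partners at the transition state at B3LYP-D3(BJ)/def2-SVP in the gas phase. For the frontier orbitals, the gap from the HOMO of partner A to the LUMO of partner B at B3LYP-D3(BJ)/def2-SVP, 5.5 eV, and the gap from the HOMO of partner B to the LUMO of partner A at B3LYP-D3(BJ)/def2-SVP, 5.6 eV, are about the same. What remains is the height of the barrier itself. With the saddle point and the minima on both sides kept as optimised at B3LYP-D3(BJ)/def2-SVP, the barrier in electronic energy above the separated molecules in the gas phase comes to 21.0 kcal/mol at B3LYP-D3(BJ)/def2-SVP, 24.7 kcal/mol at B3LYP-D3(BJ)/def2-TZVP, 19.2 kcal/mol at PBE0-D3(BJ)/def2-SVP, 26.2 kcal/mol at ωB97X-D/6-311+G(d,p) and 26.9 kcal/mol at ωB97M-V/def2-TZVP. The blind forecast of 29.0 kcal/mol for the barrier in electronic energy above the separated molecules at ωB97M-V/def2-TZVP//B3LYP-D3(BJ)/def2-SVP in the gas phase was 2.1 kcal/mol too high.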